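What the forecaster could see was the drawn reaction, the list of bonds that change, the level and the medium; what it could not see was any number, neither an energy nor a length nor a bond order. The reaction as drawn is `[H]/N=[C:5](/C)[N:4](C)[CH:9]=[C:2]=C>>[H]/N=[C:5](/C)[C:2](=C)/[CH:9]=[N:4]/C`.

What can be read from that drawing? In the reactant, C5 carries a methyl group and a doubly bonded nitrogen bearing hydrogen, and a single bond joins it to N4. N4 also carries a methyl group and is joined to C9, which bears one hydrogen and opens an allene: C9 is doubly bonded to C2, and C2 is doubly bonded to a methylene end. In the product, C5 sits on C2 and N4 has lost it. C5-C2 forms and N4-C5 breaks, N4-C9 rises to a double bond and C9-C2 drops to a single bond. C5, N4, C9 and C2 are the reacting atoms, and at the transition state they form a ring of four atoms.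

What might one infer from the structures alone? The forecaster reasoned that a shift of carbon across four atoms would be intrinsically difficult. It reasoned that C5 would have to straddle the breaking and forming bonds in a cramped geometry with poor overlap. The forecaster thought that N4-C5 would be partly double in character through the imine nitrogen and therefore stiff and costly to stretch. Against that, the central allene carbon should bond comparatively easily. The imine nitrogen should also ease the loosening of N4-C5 by stabilising positive character at C5. The forecaster concluded that the barrier would be high but not prohibitive. It reasoned that the strong bond to N4 would have to stretch a good deal before the new bond could compensate. The forecaster assumed an exothermic step and pictured the transition state near the middle. The forecaster expected C5-C2 to be still long there and N4-C5 to be stretched but not yet severed.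

Each of those claims needs its own number, and a sceptic takes them one at a time. The height of the saddle point comes up for inspection now, and its terms have to be pinned down: barriers are counted from the minimum at the reactant end of the path; unless something else is named they are given in electronic energy, in the gas phase, at ωB97M-V/def2-TZVP//B3LYP-D3(BJ)/def2-SVP. So how high is the climb? Keeping the structures of the saddle point and of the minima on both sides as B3LYP-D3(BJ)/def2-SVP gave them, the barrier in electronic energy above the minimum at the reactant end of the path in the gas phase is 47.7 kcal/mol at B3LYP-D3(BJ)/def2-SVP, 51.3 kcal/mol at M06-2X/def2-TZVP and 49.7 kcal/mol at ωB97M-V/def2-TZVP. The blind forecast of 38.0 kcal/mol for the barrier in electronic energy above the minimum at the reactant end of the path at ωB97M-V/def2-TZVP//B3LYP-D3(BJ)/def2-SVP in the gas phase came out 11.7 kcal/mol too low.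

One height still leaves the route open. What kind of path leads over the saddle point? The path runs in one stage.

Next come the distances, one bond at a time. For the forming bond the calculation has C5-C2 measuring 1.51 Å at the product end of the path and C5-C2 measuring 1.86 Å at the transition state. The forecast of 2.10 Å for C5-C2 came out 0.24 Å too long. The breaking bond runs from N4-C5 measuring 1.40 Å at the reactant end of the path to N4-C5 measuring 1.56 Å at the transition state. The forecast of 1.95 Å for N4-C5 came out 0.39 Å too long.

A distance alone leaves open how much bonding stands at that distance, so a second measure has to be defined. For that measure, charges are IAO charges and bond orders are Wiberg bond orders in the IAO basis, at B3LYP-D3(BJ)/def2-SVP. The saddle point shows a bond order of 0.56 for C5-C2 at the transition state and a bond order of 0.76 for N4-C5. The two bonds at C9 carry a bond order of 1.50 for N4-C9 and a bond order of 1.31 for C9-C2.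

How far has each reacting bond travelled between its two ends? C5-C2 has covered 56% of the way to its product bond order, and N4-C5 has covered 31% of the way to its product bond order. At the transition state, N4-C5 is less advanced than C5-C2. The two forming and breaking bonds have made 44% of their change in bond order on average at the transition state, with a synchronicity of 0.71 at the transition state. As to the look of the saddle point, the blind forecast that the transition state would be central holds: this is a central transition state.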